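`CC1(C)C[C@H:9]2[CH:5]=[N:3][C@:1]1(C)[N:2]=[N:4]2>>CC1(C)C[CH:9]=[CH:5][N:3]=[C:1]1C.[N:4]#[N:2]`

`C[C@]1(S(C)(=O)=O)C[C@H:9]2[CH:5]=[N:3][C@:1]1(C)[N:2]=[N:4]2>>C[C@]1(S(C)(=O)=O)C[CH:9]=[CH:5][N:3]=[C:1]1C.[N:4]#[N:2]`

Taken from left to right as drawn, each of the two reactions is a retro-Diels-Alder loss of dinitrogen from the bridged adduct of an azine and an alkene or allene.

One swap separates the two: the ring carbon bonded to C1 carries two methyl groups in the methyl member, and one methyl group plus one methylsulfonyl group in the methylsulfonyl member. Left-hand side, both members: a single bridged bicycle with C1 and C9 as bridgeheads. Three bridges link them: N2 and N4, double-bonded to each other; N3 and C5, also double-bonded; and two carbons, namely the substituted ring carbon and a methylene. Right-hand side, both members: two molecules, dinitrogen and a six-membered ring with one nitrogen in it. The bond changes are the same for both members. C1-N2 breaks and N4-C9 breaks. N2-N4 rises to a triple bond, and that pair leaves as dinitrogen. In the ring, C1-N3 rises to a double bond, C9-C5 rises to a double bond, and C5-N3 drops to a single bond. Now the group. Its sulfur is bonded to the ring carbon next to C1, on the left-hand side and on the right-hand side alike. That ring carbon changes none of its own bonds. From C9 it stands one methylene further off.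

The structures of reactants and products were optimised once, at B3LYP-D3(BJ)/def2-SVP, and both levels use them; lower means further towards the negative; at 1.0 kcal/mol or less apart, two reaction energies are too close to call; either member's reaction energy is a difference between the separate, relaxed molecules of the two sides: right-hand side less left-hand side; neither the kind of energy nor the medium changes: each number is an electronic reaction energy in the gas phase.

Taken at B3LYP-D3(BJ)/def2-SVP, the reaction energy is -31.9 kcal/mol in the methyl member's case and -35.3 kcal/mol in the methylsulfonyl member's; the two differ by 3.4 kcal/mol, with the methylsulfonyl member the lower.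

At B3LYP-D3(BJ)/def2-TZVP, -38.1 kcal/mol is computed as the reaction energy of the methyl member, -41.4 kcal/mol as that of the methylsulfonyl member, so that the methylsulfonyl member lies 3.3 kcal/mol lower.

The difference, the methylsulfonyl member's reaction energy less the methyl member's, is itself a reaction energy: that of a formal exchange, the methylsulfonyl member's reaction run forwards and the methyl member's run backwards.

The shifts from B3LYP-D3(BJ)/def2-SVP to B3LYP-D3(BJ)/def2-TZVP are -6.2 kcal/mol (the methyl member) and -6.1 kcal/mol (the methylsulfonyl member); with its sign, the difference is -3.4 kcal/mol before and -3.3 kcal/mol after the change, 0.1 kcal/mol apart.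

From 385 reactions of this class 416 pairs were formed and counted: the median sizes are 5.7 kcal/mol for the shift of a reaction energy and 0.2 kcal/mol for the change of a difference; in eight pairs out of ten the change stays at 0.5 kcal/mol or less; a lower member can be named at B3LYP-D3(BJ)/def2-SVP in 191 pairs: at B3LYP-D3(BJ)/def2-TZVP the same member is lower in 182, the other in none, and the call is too close in 9; this pair was itself counted for the class.

For a pair of the class that was not counted, no correction is applied: the difference at B3LYP-D3(BJ)/def2-SVP is taken over at B3LYP-D3(BJ)/def2-TZVP, and eight times out of ten that misses by 0.5 kcal/mol or less; of the 191 ranked pairs the ranking survives in 182; a difference changes by 0.2 kcal/mol in the median, a reaction energy on its own shifts by 5.7 kcal/mol: at least twice as much; whether either level is right in itself, these counts do not say.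

Held against that rule, this pair's difference changes by 0.1 kcal/mol, within the rule's 0.5 kcal/mol; at B3LYP-D3(BJ)/def2-SVP as at B3LYP-D3(BJ)/def2-TZVP, the lower reaction energy belongs to the methylsulfonyl member.

How often such an estimate holds was counted on some computed cases of the class; for further cases it may hold less often.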